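In `C[N-:2][N+:4]#[C:5]C(F)(F)F.CCCC[C:3]#[CH:7]>>CCCC[c:3]1[c:5](C(F)(F)F)[n:4][n:2](C)[cH:7]1` a methyl group sits on N2 and a trifluoromethyl group on C5, with N4 between these two atoms. N2 carries the formal negative charge and N4 the formal positive charge. On the other molecule a butyl chain sits on C3 and a hydrogen on C7.

Which bonds must form? The drawn product joins C5 to C3 and N2 to C7, so two bonds form, C5-C3 and N2-C7. A ring of five atoms then stands in the product: C3, C5, N4, N2 and C7. The butyl chain and the trifluoromethyl group sit on neighbouring ring atoms there, and the methyl group sits on the ring nitrogen next to C7. As drawn, from left to right, this step is a 1,3-dipolar cycloaddition of a nitrile imine to an alkyne.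

Where do the structures of this step come from? The saddle point and the minima on both sides were optimised at B3LYP-D3(BJ)/def2-SVP, and at the saddle point the reacting atoms form a ring of five atoms. Each further level in this account is a single point on those geometries.

How high is the saddle point, and what energy separates the two sides? The level is B3LYP-D3(BJ)/def2-SVP in the gas phase and the energies are given in electronic energy, unless something else is named; a barrier is counted from the separated molecules. The climb to the saddle point comes out as a barrier of 4.2 kcal/mol at B3LYP-D3(BJ)/def2-SVP in the gas phase, in electronic energy, above the separated molecules. For the whole step, the calculation gives a reaction energy of -116.5 kcal/mol at B3LYP-D3(BJ)/def2-SVP in the gas phase, in electronic energy, between the separate, relaxed molecules of the two sides.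

What does the next level give for the same two questions? The single points yield a barrier of 6.7 kcal/mol at M06-2X/6-31G(d)//B3LYP-D3(BJ)/def2-SVP in the gas phase, in electronic energy, above the separated molecules. For the whole step they yield a reaction energy of -122.3 kcal/mol at M06-2X/6-31G(d)//B3LYP-D3(BJ)/def2-SVP in the gas phase, in electronic energy, between the separate, relaxed molecules of the two sides. Set against B3LYP-D3(BJ)/def2-SVP, M06-2X/6-31G(d)//B3LYP-D3(BJ)/def2-SVP raises the barrier, counted from the separated molecules, by 2.5 kcal/mol, both in electronic energy in the gas phase.

And what does the remaining level give? Here the saddle point stands at a barrier of 7.1 kcal/mol at ωB97X-D/def2-SVP//B3LYP-D3(BJ)/def2-SVP in the gas phase, in electronic energy, above the separated molecules. The two sides of the step are separated by a reaction energy of -126.2 kcal/mol at ωB97X-D/def2-SVP//B3LYP-D3(BJ)/def2-SVP in the gas phase, in electronic energy, between the separate, relaxed molecules of the two sides. Set against B3LYP-D3(BJ)/def2-SVP, ωB97X-D/def2-SVP//B3LYP-D3(BJ)/def2-SVP raises the barrier, counted from the separated molecules, by 2.9 kcal/mol, both in electronic energy in the gas phase. Outside that comparison, ωB97M-V/def2-TZVP, which benchmarks usually find more accurate, gives this step a reaction energy of -116.9 kcal/mol on the same geometries. ωB97M-V/def2-TZVP also gives this step a barrier of 8.9 kcal/mol, though there it is not clearly the better level.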